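The bonds to be made in `Fc1ccc(/[CH:1]=[S+:9]/[O-:6])cc1.FC(F)(F)[C:2]#[CH:3]>>Fc1ccc([C@@H:1]2[S:9][O:6][CH:3]=[C:2]2C(F)(F)F)cc1` are C1-C2 and O6-C3. C1-S9 drops to a single bond, and C2-C3, drawn as a triple bond on the left, drops to a double bond. Nothing on the left is cut apart: C1, S9 and O6 stay joined in a chain, and C2 stays joined to C3. The fluorophenyl group remains on C1 and the trifluoromethyl group on C2. In the product, C1, S9, O6, C3 and C2 stand in one ring.

The step drawn here, read from left to right, is a 1,3-dipolar cycloaddition of a sulfine (a thiocarbonyl oxide) to an alkyne.

At the saddle point the reacting atoms form a ring of five atoms. That saddle point and the minima on both sides were optimised at B3LYP-D3(BJ)/def2-SVP, and each other level named below is a single point on those geometries. Two questions are open. How high does the saddle point stand above the separated molecules, and what does the reaction energy come to? How far do these numbers differ from one level to the next?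

Unless something else is named, an energy here is an electronic energy at B3LYP-D3(BJ)/def2-SVP in the gas phase, and a barrier is counted from the separated molecules. On those terms the calculation finds a barrier of 4.2 kcal/mol in electronic energy above the separated molecules at B3LYP-D3(BJ)/def2-SVP in the gas phase. For the step as a whole it has a -70.1 kcal/mol reaction energy in electronic energy between the separate, relaxed molecules of the two sides at B3LYP-D3(BJ)/def2-SVP in the gas phase.

Next comes B3LYP-D3(BJ)/6-31G(d), whose name differs from that of the geometry's level in the basis set alone. On those geometries the calculation yields a barrier of 4.7 kcal/mol in electronic energy above the separated molecules at B3LYP-D3(BJ)/6-31G(d)//B3LYP-D3(BJ)/def2-SVP in the gas phase. For the two sides it returns a -68.1 kcal/mol reaction energy in electronic energy between the separate, relaxed molecules of the two sides at B3LYP-D3(BJ)/6-31G(d)//B3LYP-D3(BJ)/def2-SVP in the gas phase. Set against B3LYP-D3(BJ)/def2-SVP, B3LYP-D3(BJ)/6-31G(d)//B3LYP-D3(BJ)/def2-SVP moves the barrier, counted from the separated molecules, by 0.5 kcal/mol, which counts as about the same, both in electronic energy in the gas phase.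

Then comes PBE0-D3(BJ)/def2-TZVP, with another functional and another basis set in its name. Here the saddle point lies at a barrier of 12.0 kcal/mol in electronic energy above the separated molecules at PBE0-D3(BJ)/def2-TZVP//B3LYP-D3(BJ)/def2-SVP in the gas phase. The two sides are set apart by a -59.7 kcal/mol reaction energy in electronic energy between the separate, relaxed molecules of the two sides at PBE0-D3(BJ)/def2-TZVP//B3LYP-D3(BJ)/def2-SVP in the gas phase. Set against B3LYP-D3(BJ)/def2-SVP, PBE0-D3(BJ)/def2-TZVP//B3LYP-D3(BJ)/def2-SVP raises the barrier, counted from the separated molecules, by 7.9 kcal/mol, both in electronic energy in the gas phase.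

Two levels remain. One of them gives a barrier of 14.2 kcal/mol in electronic energy above the separated molecules at ωB97M-V/def2-TZVP//B3LYP-D3(BJ)/def2-SVP in the gas phase. Its figure for the two sides is a -59.5 kcal/mol reaction energy in electronic energy between the separate, relaxed molecules of the two sides at ωB97M-V/def2-TZVP//B3LYP-D3(BJ)/def2-SVP in the gas phase. Set against B3LYP-D3(BJ)/def2-SVP, ωB97M-V/def2-TZVP//B3LYP-D3(BJ)/def2-SVP raises the barrier, counted from the separated molecules, by 10.1 kcal/mol, both in electronic energy in the gas phase. The other gives a barrier of 11.2 kcal/mol in electronic energy above the separated molecules at ωB97X-D/6-311+G(d,p)//B3LYP-D3(BJ)/def2-SVP in the gas phase. Its figure for the two sides is a -67.5 kcal/mol reaction energy in electronic energy between the separate, relaxed molecules of the two sides at ωB97X-D/6-311+G(d,p)//B3LYP-D3(BJ)/def2-SVP in the gas phase. Set against B3LYP-D3(BJ)/def2-SVP, ωB97X-D/6-311+G(d,p)//B3LYP-D3(BJ)/def2-SVP raises the barrier, counted from the separated molecules, by 7.1 kcal/mol, both in electronic energy in the gas phase.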